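Start with the bonds: in `Cl/[CH:3]=[CH:8]/[CH:6]=[CH:7]/CCCC[CH:2]=[CH2:4]>>Cl[C@H:3]1[CH2:4][C@@H:2]2CCCC[C@H:7]2[CH:6]=[CH:8]1` you have to make C7-C2 and C3-C4. And what do you have to break? On the drawing, no bond goes outright. C7-C6, C8-C3 and C2-C4 each drop to a single bond, and C6-C8 rises to a double bond. Now look at what that builds. A chain of four methylene groups already ties C7 to C2, so C7-C2 closes a ring. C3 keeps its chlorine and gains C4 as a neighbour. The product carries two six-membered rings that share one bond.

As drawn, from left to right, this step is an intramolecular Diels-Alder reaction.

At the saddle point of this step, the ring fusion is trans. Two questions are open for you now. How high is that saddle point? And when you say "the barrier", which number do you mean, given that one saddle point can carry several?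

Let us fix a convention: unless the sentence names something else, read every energy as electronic energy at ωB97M-V/def2-TZVP on geometries from B3LYP-D3(BJ)/def2-SVP in the gas phase and every barrier as measured from the reactant at its lowest located minimum.

Begin with the bare electronic energy, where the calculation finds a barrier that comes to 25.6 kcal/mol above the reactant at its lowest located minimum, in electronic energy at ωB97M-V/def2-TZVP//B3LYP-D3(BJ)/def2-SVP in the gas phase.

What happens once the nuclei get their vibrational ground state? You then have a barrier that comes to 26.7 kcal/mol above the reactant at its lowest located minimum, in electronic energy with zero-point energy at ωB97M-V/def2-TZVP//B3LYP-D3(BJ)/def2-SVP in the gas phase.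

Take the next kind of energy, and you arrive at a barrier that comes to 25.1 kcal/mol above the reactant at its lowest located minimum, in enthalpy at ωB97M-V/def2-TZVP//B3LYP-D3(BJ)/def2-SVP in the gas phase.

And the free energy? Here you meet a barrier that comes to 30.5 kcal/mol above the reactant at its lowest located minimum, in free energy (harmonic, 1 atm) at ωB97M-V/def2-TZVP//B3LYP-D3(BJ)/def2-SVP in the gas phase.

Treat the low modes differently, and the same saddle point stands at a barrier that comes to 29.3 kcal/mol above the reactant at its lowest located minimum, in free energy (low modes after Grimme, 1 atm) at ωB97M-V/def2-TZVP//B3LYP-D3(BJ)/def2-SVP in the gas phase.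

One choice remains for you to make. The standard state of a free energy for dissolved species is the reference concentration at which each of them is counted.

Move to that reference, and the harmonic treatment gives a barrier that comes to 30.5 kcal/mol above the reactant at its lowest located minimum, in free energy (harmonic, 1 M) at ωB97M-V/def2-TZVP//B3LYP-D3(BJ)/def2-SVP in the gas phase.

The treatment of low modes, on the same reference, gives a barrier that comes to 29.3 kcal/mol above the reactant at its lowest located minimum, in free energy (low modes after Grimme, 1 M) at ωB97M-V/def2-TZVP//B3LYP-D3(BJ)/def2-SVP in the gas phase.

Where does the step lead?

The step ends on a reaction energy that comes to -49.5 kcal/mol between the minima at the two ends of the path, in electronic energy at ωB97M-V/def2-TZVP//B3LYP-D3(BJ)/def2-SVP in the gas phase.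

It also shows a reaction energy that comes to -47.7 kcal/mol between the minima at the two ends of the path, in electronic energy at B3LYP-D3(BJ)/def2-SVP in the gas phase.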